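In `N#CC[N:7]=[N+:1]=[N-:3].CS(=O)(=O)[C:4](C)=[CH2:8]>>CS(=O)(=O)[C@:4]1(C)[N:7](CC#N)[N:1]=[N:3][CH2:8]1` the bonds to make are N7-C4 and N3-C8, and as drawn no bond breaks outright. The step drawn here, read from left to right, is a 1,3-dipolar cycloaddition of an azide to an alkene.

Note to self: get the atoms straight before anything else. The azide is a chain of three nitrogens, N7, N1 and N3, with N7-N1 and N1-N3 both drawn as double bonds. The formal plus charge is on the middle atom, N1, and the formal minus charge is on N3. N7 is the substituted end: it carries a cyanomethyl group, a methylene with a cyano group on it. N3 is the bare end and carries no substituent.

The alkene has its double bond between C4 and C8. C4 has no hydrogen: it carries a methyl group and a methylsulfonyl group, attached through sulfur, and that sulfur bears two oxygens and a methyl of its own. C8 is a methylene end with two hydrogens.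

Pairing, as drawn: substituted end with substituted carbon, so N7 meets C4, and bare end with methylene end, so N3 meets C8. N7-N1 drops to a single bond, and C4-C8 drops to a single bond. N1-N3 is drawn double on both sides of the arrow. The cyano group and the sulfonyl oxygens stay as they are.

New in the product is a ring of five atoms, N7, N1, N3, C8 and C4, with no formal charges left on it. C4 is now a stereocentre, bearing the methyl group, the methylsulfonyl group, N7 and C8, and N7 bears the cyanomethyl group, N1 and C4.

Counted from the separated molecules; in this class two molecules meet at the saddle point; all at B3LYP-D3(BJ)/def2-SVP in the gas phase, the geometries and harmonic frequencies too. Vibrations keep half a quantum each even at absolute zero: the zero-point energy; its change on the way to the saddle point goes into the barrier. The barrier goes from 5.7 kcal/mol in electronic energy to 6.9 kcal/mol with zero-point energy: by +1.2 kcal/mol. Four in five of 470 counted reactions of the class show a correction from +0.9 kcal/mol to +1.4 kcal/mol, median +1.1 kcal/mol. Among these reactions a correction of +1.1 kcal/mol brought the electronic barrier to the one with zero-point energy, within a margin of 0.3 kcal/mol, in at least four cases in five. 5.7 kcal/mol plus 1.1 kcal/mol makes 6.8 kcal/mol; computed: 6.9 kcal/mol; the gap, 0.1 kcal/mol, lies inside the margin. With the geometries unchanged, a better level, ωB97M-V/def2-TZVP, gives this step an electronic barrier of 14.5 kcal/mol.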